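`[CH:6]#[N+:1][O-:5].CC[CH:2]=[S:3]>>CC[C@@H:2]1[O:5][N:1]=[CH:6][S:3]1`

`C=C[C:6]#[N+:1][O-:5].CC[CH:2]=[S:3]>>C=C[C:6]1=[N:1][O:5][C@@H:2](CC)[S:3]1`

Taken from left to right as drawn, the one reaction is a 1,3-dipolar cycloaddition of a nitrile oxide to a thiocarbonyl group and so is the other.

The hydrogen member and the vinyl member share the thiocarbonyl partner on the left-hand side, with its double bond S3-C2, and the other partner in both is a nitrile oxide, the chain C6, N1, O5 with a triple bond C6-N1, a positive charge on N1 and a negative charge on O5. The right-hand side of each is one five-membered ring of C2, S3, C6, N1 and O5, free of formal charges. Two bonds are new there: C6-S3 and O5-C2. None is gone outright: S3-C2 drops to a single bond and C6-N1 drops to a double bond. The one changed group sits on C6, an atom whose bonds change: a hydrogen in the hydrogen member, a vinyl group in the vinyl member, on C6 on the left-hand side and on C6 in the ring on the right-hand side.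

Reaction energies are ranked with their signs, the more negative being the lower, and not ranked at 1.0 kcal/mol or less apart; one definition serves both members: right-hand side less left-hand side, taken between the separate, relaxed molecules of the two sides; the four reaction energies are electronic energies, computed for the gas phase; at neither level is a structure relaxed again: reactants and products stand as optimised at B3LYP-D3(BJ)/def2-SVP. At B3LYP/def2-SVP the reaction energy of the hydrogen member is -37.3 kcal/mol and that of the vinyl member -36.0 kcal/mol; the two differ by 1.3 kcal/mol, with the hydrogen member the lower. Taken at B3LYP-D3(BJ)/def2-SVP, the reaction energy is -43.0 kcal/mol in the hydrogen member's case and -43.7 kcal/mol in the vinyl member's, 0.7 kcal/mol from each other: no lower member is named. Run the vinyl member's reaction forwards and the hydrogen member's backwards, on paper: the energy of that exchange is the vinyl member's reaction energy less the hydrogen member's. As the level changes, the hydrogen member's reaction energy shifts by -5.7 kcal/mol, the vinyl member's by -7.7 kcal/mol; the difference reads +1.3 kcal/mol at B3LYP/def2-SVP and -0.7 kcal/mol at B3LYP-D3(BJ)/def2-SVP and so changes by 2.0 kcal/mol. For this class the count runs over 83 pairs, which draw on 59 reactions: 1.2 kcal/mol is the median size of a difference's change, 6.5 kcal/mol that of a reaction energy's shift; in eight pairs out of ten the change is 1.5 kcal/mol or less; 66 pairs can be ranked at B3LYP/def2-SVP, and at B3LYP-D3(BJ)/def2-SVP the ranking is unchanged in 51, reversed in none and lost, as too close, in 15; that count includes this pair. On a further pair from this class, the difference at B3LYP-D3(BJ)/def2-SVP can be put equal to the one at B3LYP/def2-SVP, a rule that is off by 1.5 kcal/mol or less eight times out of ten; of the 66 ranked pairs the ranking survives in 51; single reaction energies are shifted at least twice as much, 6.5 kcal/mol against 1.2 kcal/mol in the median; the accuracy of either level is not what these counts test. For this pair the rule is off by 2.0 kcal/mol, a miss outside the 1.5 kcal/mol that covers eight pairs in ten; and a ranking is possible at B3LYP/def2-SVP (the hydrogen member lower) but not at B3LYP-D3(BJ)/def2-SVP.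

How often such an estimate holds was counted on some computed cases of the class; for further cases it may hold less often.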